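`N[C:5](=O)[CH2:2][O:1][NH2:4]`

Five atoms carry the whole change: C5, C2, O1, N4 and H4, which at the saddle point form a ring of five atoms. In the reactant `N[C:5](=O)[CH2:2][O:1][NH2:4]` they already stand in a chain. The amide carbon C5 is bonded to the methylene carbon C2, C2 to the oxygen O1, O1 to the amino nitrogen N4, and N4 holds H4.

What must happen along that chain? The whole step is `N[C:5](=O)[CH2:2][O:1][NH2:4]>>[H]/[N:4]=[O+:1]/[CH2-:2].N[CH:5]=O`. H4 moves across from one end of the chain to the other: N4-H4 breaks and C5-H4 forms. In the same step C2-C5 breaks, so the molecule parts into two fragments. One is `N[CH:5]=O`, in which C5 now holds the former H4. The other is `[H]/[N:4]=[O+:1]/[CH2-:2]`, drawn with a positive formal charge on O1 and a negative one on C2.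

Where were the structures found? The saddle point and the minima on both sides of it were optimised at B3LYP-D3(BJ)/def2-SVP in the gas phase. Each further level is a single point on these same structures.

How high is the climb to the five-membered saddle point? A convention comes before any energy: what follows is electronic energy at B3LYP-D3(BJ)/def2-SVP in the gas phase wherever nothing else is named, with each barrier counted from the minimum at the reactant end of the path. For this step the calculation gives a barrier of 72.1 kcal/mol in electronic energy above the minimum at the reactant end of the path at B3LYP-D3(BJ)/def2-SVP in the gas phase. The two fragments end at a reaction energy in electronic energy between the minima at the two ends of the path at B3LYP-D3(BJ)/def2-SVP in the gas phase that comes to 53.9 kcal/mol.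

What remains of these numbers when the dispersion correction is left off? The single points yield a barrier of 72.6 kcal/mol in electronic energy above the minimum at the reactant end of the path at B3LYP/def2-SVP//B3LYP-D3(BJ)/def2-SVP in the gas phase. Set against the geometry's own level, in electronic energy in the gas phase, the change from B3LYP-D3(BJ)/def2-SVP to B3LYP/def2-SVP//B3LYP-D3(BJ)/def2-SVP moves the barrier, counted from the minimum at the reactant end of the path, by 0.5 kcal/mol, which counts as about the same. On the product side the same level has a reaction energy in electronic energy between the minima at the two ends of the path at B3LYP/def2-SVP//B3LYP-D3(BJ)/def2-SVP in the gas phase that comes to 52.6 kcal/mol.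

How do the numbers stand at the third level, which differs from the geometry's own in both parts of its name? Here the saddle point comes with a barrier of 80.0 kcal/mol in electronic energy above the minimum at the reactant end of the path at ωB97M-V/def2-TZVP//B3LYP-D3(BJ)/def2-SVP in the gas phase. The products stand at a reaction energy in electronic energy between the minima at the two ends of the path at ωB97M-V/def2-TZVP//B3LYP-D3(BJ)/def2-SVP in the gas phase that comes to 62.0 kcal/mol. As for the distance from the geometry's own level, in electronic energy in the gas phase, the change from B3LYP-D3(BJ)/def2-SVP to ωB97M-V/def2-TZVP//B3LYP-D3(BJ)/def2-SVP raises the barrier, counted from the minimum at the reactant end of the path, by 7.9 kcal/mol.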